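`C/[C:4]([N:9]=[N+:6]=[N-:8])=[N:3]\c1ccc(C#N)cc1`

As drawn, the reacting atoms of this molecule carry two groups. C4 bears a methyl group, and N3 bears a benzene ring, which has a cyano group para to N3. C4 and N3 are joined by a double bond. The third neighbour of C4 is N9, the nitrogen through which an azide group is attached. From N9 the azide runs on through N6, with its formal positive charge, to N8, with its formal negative charge. The reactant in full is `C/[C:4]([N:9]=[N+:6]=[N-:8])=[N:3]\c1ccc(C#N)cc1`. Read along its atoms, N3, C4, N9, N6 and N8 make up an open chain with N3 and N8 at its two ends. The methyl group and the benzene ring are attached to this chain, and neither belongs to it.

In this step N3-N8 forms, and the new bond closes the chain into a ring. No bond is drawn as breaking. In the same step N3-C4 and N6-N9 drop to single bonds and C4-N9 rises to a double bond. The product is `C[c:4]1[n:9][n:6][n:8][n:3]1-c1ccc(C#N)cc1`. It is a tetrazole: a five-membered ring of one carbon and four nitrogens, with no formal charge left on any atom as drawn. The three nitrogens of the azide group are now ring atoms, and the fourth ring nitrogen is N3. C4 is the one ring carbon and still bears the methyl group. N3 still bears the benzene ring and now has N8 as a third neighbour. C4 and N3 are adjacent in the ring, so the methyl group and the benzene ring stand on neighbouring ring atoms. The cyano group remains para on the benzene ring, outside the new ring.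

31 reactions that we have computed ourselves make up a card of this reaction's class: each, as drawn, an azide-tetrazole ring closure, each with a path that joins its two ends; all of them start from an acetimidoyl azide. At ωB97M-V/def2-TZVP//B3LYP-D3(BJ)/def2-SVP in the gas phase, all energies are electronic; a barrier counts from the minimum at the reactant end of the path. Eight of ten barriers of the card lie between 13.7 kcal/mol and 15.7 kcal/mol; the median is 15.1 kcal/mol. With each member left out in turn, the median of the others misses its barrier by 0.8 kcal/mol on the mean and comes within two kcal/mol for 97% of them. This reaction's own estimate, made without it, is 15.0 kcal/mol. The calculation gives a barrier of 15.7 kcal/mol. This barrier lies at the upper edge of the span in which eight of ten of the card's barriers lie. The estimate missed by 0.7 kcal/mol, too low; that is about as large as the card's mean error of 0.8 kcal/mol. At the saddle point, N3-N8 measures 2.13 Å to 2.19 Å in eight of ten of the card's reactions, 2.16 Å by the card's estimate and 2.14 Å in the calculation. Judged by how far the bond changes have come, the transition state is early.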